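Which of the two bonds that must break goes sooner in `CCC[C@@:1]1(C)[CH2:4][C:6](=O)[N:9]1C>>CCC[C:1](C)=[CH2:4].C[N:9]=[C:6]=O`? The step drawn here, read from left to right, is a [2+2] cycloreversion of a beta-lactam to an alkene and an isocyanate. The reactant, `CCC[C@@:1]1(C)[CH2:4][C:6](=O)[N:9]1C`, contains a four-membered ring. Its ring atoms are C1, C4, C6 and N9. C1 is a fully substituted carbon bearing a methyl group and a propyl chain, C4 is a methylene group, C6 carries the carbonyl oxygen, and N9 bears a methyl group. Two bonds break: C4-C6 and C1-N9. They lie opposite each other in the ring. The products are `[CH2:4]=[C:1](C)CCC` and `C[N:9]=[C:6]=O`. C4-C1 rises to a double bond in the alkene, and N9-C6 rises to a double bond in the isocyanate. The drawings leave several matters open. Does an intermediate separate the two cleavages, or do they belong to a single passage over one saddle point? How far has each bond come at that saddle point? How high is the barrier, and where does the step end?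

The reactant has a C4-C6 distance of 1.54 Å at the reactant end of the path and a C1-N9 distance of 1.48 Å. The saddle point, with a single imaginary frequency of 528i cm-1, has C4-C6 at 1.85 Å and C1-N9 at 2.38 Å at the transition state. To see how far each bond has travelled, bond orders are needed, and charges are IAO charges and bond orders are Wiberg bond orders in the IAO basis, at B3LYP-D3(BJ)/def2-SVP. The two ring bonds that break show C4-C6 with a bond order of 0.50 at the transition state and C1-N9 with a bond order of 0.11. The two bonds destined to become double show C4-C1 with a bond order of 1.36 and N9-C6 with a bond order of 1.58. In terms of progress, C4-C6 has made 46% of its change in bond order, whereas C1-N9 has made 88% of its change in bond order. On the question of an intermediate, along the path the bonds change in one stage. The opening question now has its answer: along the path C1-N9 changes before C4-C6. Where between reactant and products does this structure stand? The saddle point is late.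

Which atom takes up charge as the ring opens at nitrogen? The reactant has a charge of -0.20 e on N9 at the reactant end of the path, and the saddle point has a charge of -0.47 e on N9 at the transition state. At the carbon end of the same bond, the two structures carry a charge of 0.15 e on C1 at the reactant end of the path and a charge of 0.24 e on C1 at the transition state.

The energy remains. For the conventions, what follows is electronic energy at ωB97M-V/def2-TZVP on geometries from B3LYP-D3(BJ)/def2-SVP in the gas phase, with each barrier counted from the reactant at its lowest located minimum, wherever nothing else is named. The climb to the saddle point comes out as a barrier that comes to 53.3 kcal/mol in electronic energy above the reactant at its lowest located minimum at ωB97M-V/def2-TZVP//B3LYP-D3(BJ)/def2-SVP in the gas phase. The step ends with a 20.1 kcal/mol reaction energy in electronic energy between the separate, relaxed molecules of the two sides at ωB97M-V/def2-TZVP//B3LYP-D3(BJ)/def2-SVP in the gas phase.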